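`C[Si:3](C)(C)[N:8]1CCC[C:2]1=[O:5]>>C[Si:3](C)(C)[O:5][C:2]1=[N:8]CCC1`

`C[Si:3](C)(C)[N:8]1CC[C@@H](C(=O)C(F)(F)F)[C:2]1=[O:5]>>C[Si:3](C)(C)[O:5][C:2]1=[N:8]CC[C@H]1C(=O)C(F)(F)F`

The two reactions drawn here belong to one class: read from left to right, each is a 1,3-shift of a silyl group from nitrogen to oxygen.

The single change between the two starting materials sits on the ring carbon bonded to C2: one of the two hydrogens on that carbon in the hydrogen member is a trifluoroacetyl group in the trifluoroacetyl member. Each starting material is a lactam built on a five-membered ring of four carbons and one nitrogen, with a trimethylsilyl group on the ring nitrogen. In the labels, N8 is that nitrogen and Si3 is the silicon bonded to it. C2 is the carbonyl carbon of the lactam, bonded to N8 in the ring and to its oxygen, O5.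

In both reactions Si3-O5 forms and Si3-N8 breaks. As drawn, C2-O5 drops to a single bond and N8-C2 rises to a double bond. Si3 keeps its three methyl groups.

The trifluoroacetyl group stands on none of the labelled atoms. Counting along the bonds, the ring carbon that carries it is next to C2, and C2 is next to both N8 and O5. That ring carbon gains and loses no bond in the drawing. The group itself is a ketone carbonyl bearing a trifluoromethyl group, drawn alike on both sides.

The products are cyclic silyl imidates: the five-membered ring remains, with a carbon-nitrogen double bond in it and a trimethylsilyl ether oxygen on the carbon of that double bond. In the trifluoroacetyl member the product carries its group on the ring carbon next to that carbon.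

Both members' barriers are counted from the reactant at its lowest located minimum; every barrier below is an electronic energy at B3LYP-D3(BJ)/def2-SVP; which barrier is the lower is said only for gaps over 1.0 kcal/mol; both media use one set of geometries, optimised in the gas phase.

In the gas phase the calculation gives 27.6 kcal/mol for the hydrogen member and 29.2 kcal/mol for the trifluoroacetyl member: the hydrogen member has the lower barrier, by 1.6 kcal/mol.

The hydrogen member's barrier stands at 29.2 kcal/mol and the trifluoroacetyl member's at 30.7 kcal/mol in a conductor-like polarizable continuum model of acetonitrile; the hydrogen member's is the lower by 1.5 kcal/mol.

With the change of medium the hydrogen member's barrier moves by +1.6 kcal/mol and the trifluoroacetyl member's by +1.5 kcal/mol; with its sign, as the trifluoroacetyl member's barrier less the hydrogen member's, the gap reads +1.6 kcal/mol and then +1.5 kcal/mol: a move of 0.1 kcal/mol.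

Among 244 counted pairs that 171 reactions of the class form, a barrier's move has a median size of 0.8 kcal/mol, a gap's move one of 0.2 kcal/mol, and eight of ten gaps move by no more than 0.5 kcal/mol; where the gap is called in the gas phase, in 162 pairs, the order holds in the conductor-like model of acetonitrile in 152, turns in none and is too close to call in 10; the count takes in this pair too.

If a further pair of this class is in question, carry the gap over from the gas phase to the conductor-like model of acetonitrile unchanged and allow 0.5 kcal/mol, which covers eight cases of ten; the barriers themselves move at least twice as far: 0.8 kcal/mol in the median against 0.2 kcal/mol; the 0.5 kcal/mol comes from the spread of the gaps' moves and says nothing of the error of the continuum model.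

With 0.1 kcal/mol, the move of this pair's gap lies within the allowance of 0.5 kcal/mol; the pair's order holds: the hydrogen member has the lower barrier in the gas phase and in the conductor-like model of acetonitrile.

How often such an estimate holds was counted on some computed cases of the class; for further cases it may hold less often.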